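Let us begin with what the forecaster could see, and what not. It had the two drawn molecules, the list of bonds that change, and the method to be used. It had no energy, no length and no bond order from the calculation. You are in the same position for the next few minutes.

Look at the structures. Partner A is `[O-:7][N+:9]#[C:1]c1ccccc1F`, which bears C1, O7 and N9, and partner B is `C[C:4]1=[CH:2]C1`, which bears C2 and C4. The whole step reads `Fc1ccccc1[C:1]#[N+:9][O-:7].C[C:4]1=[CH:2]C1>>C[C@:4]12C[C@H:2]1[O:7][N:9]=[C:1]2c1ccccc1F`. In partner A a fluorine sits on the ring carbon next to the one that carries C1. In partner B a methyl group stands on C4, while C2 carries a hydrogen. What has to happen? C1-C4 forms and O7-C2 forms. The product `C[C@]12C[C@H]1ON=C2c1ccccc1F` is a bicycle with the old three-membered ring still in it.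

How did the forecaster reason from there? The forecaster pictured both new bonds closing in a single transition state. It reasoned that the small ring of the alkene partner stores energy, and that part of this would be set free as the two alkene carbons turn tetrahedral. The barrier should therefore be lower than for an ordinary alkene with the same dipole. The forecaster thought that the aryl group and its fluorine would change the picture only slightly. It expected the methyl group to lengthen the forming carbon-carbon bond a little. The carbon end of the dipole should still have the shorter of the two forming distances. The forecaster argued that two new sigma bonds and the released ring energy would make the step strongly exothermic, so the transition state should be early. Both forming bonds were expected to be still long there.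

Now you may look at the optimised saddle point, where the reacting atoms form a ring of five atoms. Start with the carbon-carbon contact: the structure has C1-C4 measuring 2.29 Å at the transition state. The forecast of 2.25 Å for C1-C4 came out 0.04 Å too short, which counts as a hit. And the oxygen end? There you find O7-C2 measuring 2.35 Å. On this second distance, the forecast of 2.40 Å for O7-C2 came out 0.05 Å too long, which counts as a hit.

How far have the bonds come? One convention is needed here: by bond order is meant the Wiberg bond order in the IAO basis, by charge the IAO charge, at B3LYP-D3(BJ)/def2-SVP. With that settled, C1-C4 stands at 23% of its change in bond order at the transition state, and O7-C2 stands at 20% of its change in bond order. As to the place of the saddle point on the path, the blind forecast that the transition state would be early holds: the transition state is early.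

That leaves the height of the climb. Before any energy, note the terms: the level is B3LYP-D3(BJ)/def2-TZVP//B3LYP-D3(BJ)/def2-SVP in the gas phase and the energies are given in electronic energy, unless something else is named; a barrier is counted from the complex of the two partners. The calculation finds a 14.4 kcal/mol barrier in electronic energy above the complex of the two partners at B3LYP-D3(BJ)/def2-TZVP//B3LYP-D3(BJ)/def2-SVP in the gas phase. The blind forecast of 10.0 kcal/mol for the barrier in electronic energy above the complex of the two partners at B3LYP-D3(BJ)/def2-TZVP//B3LYP-D3(BJ)/def2-SVP in the gas phase came out 4.4 kcal/mol too low.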